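The forecaster could see the two drawn molecules, the product, the list of bonds that change, the level and the medium; it could see no energy, no length and no bond order from the calculation. The structures alone already say what has to happen: partner A is `CC(=O)[CH:4]=[N+:7]=[N-:1]`, which bears N1, C4 and N7, and partner B is `C/[CH:8]=[CH:6]/[N+](=O)[O-]`, which bears C6 and C8. In partner A the carbon C4 carries an acetyl group and a hydrogen and is joined to N7, which in turn is joined to the terminal nitrogen N1. In partner B the carbon C6 carries the nitro group and C8 carries a methyl group. The product `CC(=O)[C@@H:4]1[N:7]=[N:1][C@@H:8](C)[C@@H:6]1[N+](=O)[O-]` contains a ring of five members. C4-C6 forms and N1-C8 forms, and these two new bonds close that ring. The drawn double bond C6-C8 drops to a single bond, and C4-N7 likewise drops to a single bond.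

From these structures the forecaster reasoned that the acetyl group should make the diazo compound less nucleophilic. It reasoned that the nitro group should polarise the alkene, but it mistakenly placed the electrophilic character on C6, whereas the nitro group places it on the far carbon, C8. The forecaster thought that C4 would be the nucleophilic end of its molecule, so that, on that mistaken view of the alkene, the pairing of C4 with C6 would be the electronically matched one. The bond C4-C6 was therefore expected to be advanced at the saddle point, and N1-C8 was expected to remain the longer contact. On the energy, the forecaster argued that an acceptor group on each molecule should slow the addition, and it reasoned that conjugation with the carbonyl group should stabilise the diazo unit. A barrier of intermediate height from the complex was what it expected. The forecaster judged that one advanced bond weighed against one long contact should give a central transition state.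

The computed saddle point comes next. Its reacting atoms form a ring of five atoms, with the acetyl carbonyl group s-trans to the reacting double bond C4-N7, and the optimised structure has a single imaginary frequency of 451i cm-1. The carbon-carbon contact is taken up at this point: the geometry shows C4-C6 measuring 2.24 Å at the transition state. The forecast of 2.20 Å for C4-C6 was 0.04 Å too short, which counts as a hit. The carbon-nitrogen contact in the same structure appears as N1-C8 measuring 2.08 Å. For this second distance, the forecast of 2.70 Å for N1-C8 was 0.62 Å too long. At the far end of the path the ring is closed, with C4-C6 measuring 1.53 Å at the product end of the path and N1-C8 measuring 1.49 Å.

How the motion across the saddle point is shared between the two contacts can be read from the imaginary mode: of the stretching of the two forming bonds in the imaginary mode, C4-C6 makes up 56%, and of the stretching of the two forming bonds in the imaginary mode, N1-C8 makes up 44%.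

The energies need a convention: the level is ωB97M-V/def2-TZVP//B3LYP-D3(BJ)/def2-SVP in the gas phase and the energies are given in electronic energy, unless something else is named; a barrier is counted from the complex of the two partners. The cost of bringing each molecule into shape can be taken apart from what the two exchange, and the 25.0 kcal/mol of electronic energy to distort partner A, the 10.6 kcal/mol of electronic energy to distort partner B and the electronic interaction energy of -21.8 kcal/mol between them add up to the barrier of 13.8 kcal/mol in electronic energy above the separated molecules at B3LYP-D3(BJ)/def2-SVP in the gas phase. Between the two costs of deformation, the electronic distortion energy of partner B at B3LYP-D3(BJ)/def2-SVP in the gas phase, 10.6 kcal/mol, is smaller than that of partner A, 25.0 kcal/mol. The frontier orbitals give the direction of the exchange: the gap from the HOMO of partner B to the LUMO of partner A at B3LYP-D3(BJ)/def2-SVP, 5.8 eV, is larger than the gap from the HOMO of partner A to the LUMO of partner B at B3LYP-D3(BJ)/def2-SVP, 4.4 eV. Across the whole path the calculation finds a -26.7 kcal/mol reaction energy in electronic energy between the minima at the two ends of the path at ωB97M-V/def2-TZVP//B3LYP-D3(BJ)/def2-SVP in the gas phase. The climb from the complex is a barrier in electronic energy above the complex of the two partners at ωB97M-V/def2-TZVP//B3LYP-D3(BJ)/def2-SVP in the gas phase that comes to 22.7 kcal/mol. As to its height, the blind forecast of 14.0 kcal/mol for the barrier in electronic energy above the complex of the two partners at ωB97M-V/def2-TZVP//B3LYP-D3(BJ)/def2-SVP in the gas phase was 8.7 kcal/mol too low.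

What remains is how far the bonding has come at the saddle point. For this, the bond orders are of Wiberg's kind, in the IAO basis and the charges are IAO charges, at B3LYP-D3(BJ)/def2-SVP. The two new contacts show a C4-C6 bond order of 0.35 at the transition state and an N1-C8 bond order of 0.40. The bonds that were already present stand beside them, with a C4-N7 bond order of 1.26, a C6-C8 bond order of 1.43 and an N7-N1 bond order of 2.23. The flow of charge between the molecules is also available: partner A has given up 0.10 e of charge at the transition state, and partner B has taken up 0.10 e of charge at the transition state. Expressed as progress, C4-C6 stands at 36% of its change in bond order at the transition state, and N1-C8 stands at 41% of its change in bond order. Along the path the bonds change in one stage, and on average the two forming bonds stand at 38% of their change in bond order at the transition state. Concerning the position of the saddle point on the path, the blind forecast that the transition state would be central does not hold: the transition state is early.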